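The groups at the reacting atoms stand in the drawing itself: `COC(=O)[c:9]1[cH:8][cH:5]oc(=O)[cH:6]1.C[C:3]#[CH:7]>>COC(=O)[C:9]1=[CH:8][C@@H:5]2OC(=O)[C@H:6]1[C:3](C)=[CH:7]2`. The step drawn here, read from left to right, is a Diels-Alder reaction of a 2-pyrone with an alkyne.

What sits around the reacting atoms of the ring partner? `COC(=O)[c:9]1[cH:8][cH:5]oc(=O)[cH:6]1` is a ring of six atoms, five carbons and one oxygen. C5 carries a hydrogen and is bonded to the ring oxygen. C6 carries a hydrogen and is bonded to the ring carbonyl carbon. The ester group stands on C9, the neighbour of C6 and C8.

What sits at the ends of the alkyne? In `[CH:7]#[C:3]C`, C3 carries the methyl group and C7 carries a hydrogen.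

Which bonds form? Two: C6-C3 and C5-C7. The methyl-bearing carbon joins the carbon beside the ring carbonyl, and the terminal carbon joins the carbon beside the ring oxygen.

Which other bonds change as drawn? C3-C7 is drawn triple in the alkyne and double in the product. C6-C9 and C8-C5 each drop to a single bond, and C9-C8 rises to a double bond.

What is the product? `COC(=O)[C:9]1=[CH:8][C@H:5]2[CH:7]=[C:3](C)[C@@H:6]1C(=O)O2` is bicyclic, with C5 and C6 as bridgeheads. Three two-atom bridges link them: C9-C8, C3-C7, and the oxygen with the carbonyl carbon.

Every barrier is taken from the separated molecules; every barrier here is an electronic energy at B3LYP-D3(BJ)/def2-SVP; nothing was optimised in a solvent model: the gas-phase geometries are kept, and the energy in such a model is computed on them as they are. From the gas phase to a conductor-like polarizable continuum model of toluene this step's barrier goes from 17.7 kcal/mol to 18.1 kcal/mol: a change of +0.4 kcal/mol. Across the 389 steps counted in this class, a median shift of +0.7 kcal/mol is found, and a span of +0.3 kcal/mol to +1.2 kcal/mol for eight of ten; this step is one of the counted; it lies within that span. As for a further step of this class, add 0.7 kcal/mol to the value in the gas phase, and the result estimates that step's barrier in the conductor-like model of toluene, the margin being 0.5 kcal/mol (so far does the span reach from its median); such a margin leaves the continuum model's own error aside; the margin of this class is larger than half of its median shift (0.5 kcal/mol against 0.7 kcal/mol): in eight of ten counted steps the barrier shifts the same way, by +0.3 kcal/mol at one end and +1.2 kcal/mol at the other. Carried out on this step, the rule gives 17.7 kcal/mol plus 0.7 kcal/mol, that is 18.4 kcal/mol; the barrier computed in the conductor-like model of toluene is 18.1 kcal/mol, so that 0.3 kcal/mol lies between the two, inside the margin; had nothing been added, 0.4 kcal/mol would lie between the two.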